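`Fc1c(F)c(F)c([C:6]#[CH:5])c(F)c1F.C[BH:4]C>>C[B:4](C)/[CH:5]=[CH:6]/c1c(F)c(F)c(F)c(F)c1F`

`COC(=O)c1ccc([C:6]#[CH:5])cc1.C[BH:4]C>>COC(=O)c1ccc(/[CH:6]=[CH:5]/[B:4](C)C)cc1`

The two reactions shown share their class: either one, taken from left to right as drawn, is a hydroboration of an alkyne by a free monomeric borane, boron and hydrogen adding to one side over four centres.

Same in both members: the left-hand side holds two molecules, a terminal alkyne and a borane, and the right-hand side holds one, an alkenyl borane. In the borane, B4 carries two methyl groups and H4. In the alkyne, C5 is the end carbon with its own hydrogen, and C6 is the inner carbon bonded to the aryl ring. Note for later, told once for both members: the right-hand side has two bonds that the left-hand side lacks, C5-B4 and C6-H4, and B4-H4 is gone. C5-C6 is drawn triple on the left-hand side and double on the right-hand side. In the product as drawn, B4 on C5 and the aryl ring on C6 are trans across C5-C6, and H4 stands cis to B4.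

The one thing changed is the aryl group on C6. The pentafluorophenyl member has fluorine on all five free ring positions. The 4-(methoxycarbonyl)phenyl member has four ring hydrogens and a methyl ester on the ring position opposite the one bonded to C6. On both sides of each reaction the ring is bonded directly to C6, an atom whose bonds change, and the ring carbon at that point is next to C6. The ester group sits further off, across the ring.

Reactants and products keep their gas-phase structures, and the solvent model is applied to these in a single-point calculation; the level B3LYP-D3(BJ)/def2-SVP and electronic energy are common to the four reaction energies; which member has the lower, that is the more negative, reaction energy is said only for differences above 1.0 kcal/mol; for both members the reaction energy is taken between the separate, relaxed molecules of the two sides, right-hand side less left-hand side.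

In the gas phase, -57.0 kcal/mol is computed as the reaction energy of the pentafluorophenyl member, -55.6 kcal/mol as that of the 4-(methoxycarbonyl)phenyl member, so that the pentafluorophenyl member lies 1.4 kcal/mol lower.

In a conductor-like polarizable continuum model of acetonitrile the reaction energy of the pentafluorophenyl member is -55.1 kcal/mol and that of the 4-(methoxycarbonyl)phenyl member -54.3 kcal/mol: too close to call, the difference being 0.8 kcal/mol.

Subtracting the pentafluorophenyl member's reaction energy from the 4-(methoxycarbonyl)phenyl member's gives the energy of a formal exchange: the 4-(methoxycarbonyl)phenyl member's reaction forwards, the pentafluorophenyl member's backwards.

Between the gas phase and the conductor-like model of acetonitrile the shifts in reaction energy are +1.9 kcal/mol for the pentafluorophenyl member, +1.3 kcal/mol for the 4-(methoxycarbonyl)phenyl member; the difference was +1.4 kcal/mol and becomes +0.8 kcal/mol: a change of 0.6 kcal/mol.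

In this class, where 90 pairs of 68 reactions are counted, 0.3 kcal/mol is the median size of a difference's change, 2.0 kcal/mol that of a reaction energy's shift; in eight pairs out of ten the change is 0.6 kcal/mol or less; 57 pairs can be ranked in the gas phase, and in the conductor-like model of acetonitrile the ranking is unchanged in 54, reversed in none and lost, as too close, in 3; the pairs counted for the class include this pair.

Given a further pair from this class, carry the difference in the gas phase over unchanged; eight times out of ten the difference in the conductor-like model of acetonitrile lies within 0.6 kcal/mol of that; in 54 of the 57 ranked pairs the lower member stays the same; a difference changes by 0.3 kcal/mol in the median, a reaction energy on its own shifts by 2.0 kcal/mol: at least twice as much; what is measured is the change of medium, not the error of the continuum model.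

This pair: a change of 0.6 kcal/mol in the difference, within the 0.6 kcal/mol that covers eight pairs in ten; in the gas phase the lower reaction energy belongs to the pentafluorophenyl member; in the conductor-like model of acetonitrile the call is too close.

How often such an estimate holds was counted on some computed cases of the class; for further cases it may hold less often.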